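`COc1ccc(-[n:8]2[n:9][cH:4][n:2][n:6]2)cc1>>COc1ccc([N-:8][N+:9]#[CH:4])cc1.[N:2]#[N:6]`

`FC(F)(F)[n:8]1[n:9][cH:4][n:2][n:6]1>>FC(F)(F)[N-:8][N+:9]#[CH:4].[N:2]#[N:6]`

The two reactions drawn here belong to one class: read from left to right, each is a loss of dinitrogen from a 2-substituted tetrazole to a nitrile imine.

The single change between the two structures is the group on N8: in the 4-methoxyphenyl member N8 is bonded to a benzene ring with a methoxy group at the position opposite N8, and in the trifluoromethyl member N8 is bonded to a carbon atom that bears three fluorine atoms. The rest of each reactant is a tetrazole ring, a five-membered ring of four nitrogen atoms and one carbon atom, joined in the sequence N8, N9, C4, N2, N6 and back to N8. C4 carries a hydrogen atom. In both reactions two ring bonds break, C4-N2 and N8-N6, and the drawing has no new bond between atoms that were apart. The changed group therefore stands directly on an atom that loses a bond. The ring opens into two products. N2 and N6 leave as dinitrogen, with N6-N2 drawn as a triple bond. The other product is a nitrile imine, an open chain running from the group on N8 through N8 and N9 to C4. In it N8 bears a formal negative charge, N9 bears a formal positive charge, C4-N9 is drawn as a triple bond, and the hydrogen atom remains on C4.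

No structure is optimised anew in the solvent model: the geometries are the gas-phase ones; all barriers here are electronic energies from one level, B3LYP-D3(BJ)/def2-SVP; which barrier is the lower is said only for gaps over 1.0 kcal/mol; a barrier means, for both members, the height above the reactant at its lowest located minimum.

For the 4-methoxyphenyl member the barrier in the gas phase is 41.2 kcal/mol, for the trifluoromethyl member it is 33.2 kcal/mol; between the two lies a gap of 8.0 kcal/mol, the trifluoromethyl member being the lower.

In a conductor-like polarizable continuum model of acetonitrile one finds a barrier of 43.1 kcal/mol for the 4-methoxyphenyl member and of 33.7 kcal/mol for the trifluoromethyl member: the two lie 9.4 kcal/mol apart, and the trifluoromethyl member has the lower barrier.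

From the gas phase to the conductor-like model of acetonitrile the 4-methoxyphenyl member's barrier moves by +1.9 kcal/mol and the trifluoromethyl member's by +0.5 kcal/mol; the gap between the two, counted as the trifluoromethyl member's barrier less the 4-methoxyphenyl member's, changes from -8.0 kcal/mol to -9.4 kcal/mol, by 1.4 kcal/mol.

Over 46 counted pairs, made of 46 reactions of this class, a gap moves by 0.4 kcal/mol in the median where a barrier moves by 3.0 kcal/mol (sizes alone), and by 1.3 kcal/mol or less in eight pairs of ten; the order that is called in the gas phase, in 30 pairs, stands in the conductor-like model of acetonitrile in 24, is turned round in none and is too close to call in 6; this pair is one of those counted.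

When a further pair of the class is taken up, what the gap is in the gas phase serves as the estimate in the conductor-like model of acetonitrile, and eight of ten stay within 1.3 kcal/mol of that; the barriers themselves move at least twice as far: 3.0 kcal/mol in the median against 0.4 kcal/mol; what is counted is what the change of medium does to a pair's gap, not the error of the continuum model.

With 1.4 kcal/mol, the move of this pair's gap lies beyond the allowance of 1.3 kcal/mol; the trifluoromethyl member has the lower barrier in the gas phase and in the conductor-like model of acetonitrile alike: the order holds.

How often such an estimate holds was counted on some computed cases of the class; for further cases it may hold less often.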